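`C=C[O-:2].c1coc(/[CH:4]=[CH:6]/[CH:1]=[O:7])c1`

The bond that has to be made is O2-C4, the one new link between the two molecules. No bond is lost outright: the drawing only moves the double bonds along the chain. C4-C6 drops to a single bond, C6-C1 rises to a double bond, and C1-O7 drops to a single bond. The whole change reads `C=C[O-:2].c1coc(/[CH:4]=[CH:6]/[CH:1]=[O:7])c1>>C=C[O:2][C@H:4](c1ccco1)/[CH:6]=[CH:1]/[O-:7]`. As drawn, from left to right, this step is a conjugate addition to an unsaturated carbonyl compound.

On the left stand two partners. In `C=C[O-:2]` the negative charge sits on O2, and O2 is joined to a vinyl group. In `c1coc(/[CH:4]=[CH:6]/[CH:1]=[O:7])c1` a five-membered furan ring carries the chain at C4. C4 is double-bonded to C6, C6 is joined to C1, and C1 is the aldehyde carbon, double-bonded to O7. On the right, `C=C[O:2][C@H:4](c1ccco1)/[CH:6]=[CH:1]/[O-:7]` has the negative charge on O7. C4 holds O2, the furan ring, C6 and one hydrogen, and the vinyl group on O2 is still in place. C4 has four different groups on it, so it is a stereocentre, and the drawing shows one of its two forms.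

The structures leave open how high the climb is and where on it the top lies. The numbers need two conventions. Barriers are counted from the complex of the two partners; unless something else is named they are given in electronic energy, in a conductor-like polarizable continuum model of dimethyl sulfoxide, at B3LYP-D3(BJ)/ma-def2-SVP (with p functions on hydrogen); the geometries were optimised in that medium too. Bond orders are Wiberg bond orders in the IAO basis.

The bond to watch along the path is O2-C4. How long is it near the middle of the stretch? 49% into the stretch of the path in which the bonds change, the electronic energy at B3LYP-D3(BJ)/ma-def2-SVP (with p functions on hydrogen) in a conductor-like polarizable continuum model of dimethyl sulfoxide stands at 4.8 kcal/mol above the complex of the two partners; O2-C4 is 2.21 Å long (bond order 0.18). At what point has O2-C4 reached the middle of its change? O2-C4 is half changed at 72% of the stretch of the path in which the bonds change. Where does the transition state lie? The transition state lies at 80% of that stretch.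

How high is that transition state? The calculation gives an 8.1 kcal/mol barrier in electronic energy above the complex of the two partners at B3LYP-D3(BJ)/ma-def2-SVP (with p functions on hydrogen) in a conductor-like polarizable continuum model of dimethyl sulfoxide. Beside it, the calculation also has a 5.7 kcal/mol barrier in electronic energy above the complex of the two partners at ωB97M-V/def2-TZVP//B3LYP-D3(BJ)/ma-def2-SVP (with p functions on hydrogen) in a conductor-like polarizable continuum model of dimethyl sulfoxide. How far has the bond change come at the top? Judged by how far the bond change has come at the transition state, 63% (under 40% early, over 60% late), the transition state is late; the per cent of the stretch says where it lies on the way, which is another measure. The path has a single stage.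

Then O2-C4 once more: how long is it beyond the transition state? 98% into the stretch of the path in which the bonds change, the electronic energy at B3LYP-D3(BJ)/ma-def2-SVP (with p functions on hydrogen) in a conductor-like polarizable continuum model of dimethyl sulfoxide stands at 6.6 kcal/mol above the complex of the two partners; O2-C4 is 1.56 Å long (bond order 0.74). Across the whole step, the calculation finds a 5.9 kcal/mol reaction energy in electronic energy between the minima at the two ends of the path at B3LYP-D3(BJ)/ma-def2-SVP (with p functions on hydrogen) in a conductor-like polarizable continuum model of dimethyl sulfoxide.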